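The methoxymethyl member: `CC(=O)[N-:4]/[N+:3](C)=[N:7]/C.COC[CH:8]=[CH2:5]>>COC[C@H:8]1[N:4](C(C)=O)[N:3](C)[N:7](C)[CH2:5]1`

The cyclopropyl member: `CC(=O)[N-:4]/[N+:3](C)=[N:7]/C.C1CC1[CH:8]=[CH2:5]>>CC(=O)[N:4]1[N:3](C)[N:7](C)[CH2:5][C@@H:8]1C1CC1`

Each of the two reactions drawn here, read from left to right, is a 1,3-dipolar cycloaddition of an azimine to an alkene.

What stays the same in both: the azimine, and the way the alkene meets it. The azimine is a chain of three nitrogens, with N3 in the middle between N4 and N7. N4 carries the formal negative charge and an acetyl group, N3 has the formal positive charge and a methyl group, and N7 has a methyl group and the double bond to N3. The partner in each case is a terminal alkene, with C5 as the bare methylene end and C8 as the substituted end. Two bonds form: N7-C5 and N4-C8. N7-N3 drops to a single bond, and C5-C8 drops to a single bond. The one change sits on C8, an atom that takes a new bond. The methoxymethyl member has a methylene there carrying a methoxy group, with the oxygen two bonds from C8. The cyclopropyl member has a three-membered carbon ring there, joined through one ring carbon. Each product is a saturated five-membered ring of three nitrogens in a row and two carbons. N4 holds the acetyl group, N3 and N7 hold their methyl groups, C5 is a ring methylene, and C8 holds the varied group.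

The zero of both barriers is the separated molecules; all barriers here are electronic energies from one level, B3LYP-D3(BJ)/def2-SVP; both media use one set of geometries, optimised in the gas phase; two barriers that lie 1.0 kcal/mol or less apart count as too close to call.

The barriers in the gas phase are 3.6 kcal/mol for the methoxymethyl member and 5.4 kcal/mol for the cyclopropyl member; the gap is 1.8 kcal/mol, and the lower barrier is the methoxymethyl member's.

In a conductor-like polarizable continuum model of toluene, the methoxymethyl member has a barrier of 6.1 kcal/mol and the cyclopropyl member one of 7.3 kcal/mol; the gap is 1.2 kcal/mol, and the lower barrier is the methoxymethyl member's.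

With the change of medium the methoxymethyl member's barrier moves by +2.5 kcal/mol and the cyclopropyl member's by +1.9 kcal/mol; the gap, the cyclopropyl member's barrier less the methoxymethyl member's, goes from +1.8 kcal/mol to +1.2 kcal/mol: a move of 0.6 kcal/mol.

With 133 pairs of 124 reactions of this class counted, the sizes of the moves have these medians: 2.7 kcal/mol for a barrier, 0.5 kcal/mol for a gap; for eight of ten gaps the move is 1.0 kcal/mol or less; taken over the 78 pairs whose gap is called in the gas phase: the same order in the conductor-like model of toluene in 62, the other order in none, too close to call in 16; the class's count takes in this pair too.

If a further pair of this class is in question, the gap in the conductor-like model of toluene is estimated as the gap in the gas phase, plus or minus 1.0 kcal/mol in eight cases of ten; against a gap's 0.5 kcal/mol, a barrier's own median move is 2.7 kcal/mol: twice as much or more; the 1.0 kcal/mol comes from the spread of the gaps' moves and says nothing of the error of the continuum model.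

Here the gap moves by 0.6 kcal/mol, which is within the allowance of 1.0 kcal/mol; the pair's order holds: the methoxymethyl member has the lower barrier in the gas phase and in the conductor-like model of toluene.

How often such an estimate holds was counted on some computed cases of the class; for further cases it may hold less often.

With the geometries unchanged, a better level, ωB97M-V/def2-TZVP, gives gas-phase barriers of 12.2 kcal/mol for the methoxymethyl member and 12.8 kcal/mol for the cyclopropyl member. By those values the two barriers are too close to rank. In toluene, by the same solvent shifts as above, they become 14.7 kcal/mol for the methoxymethyl member and 14.7 kcal/mol for the cyclopropyl member, so there the two barriers are too close to rank.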